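`FC(F)(F)O[C:8]([CH2:5][O:6][CH:1]=[CH2:9])=[CH2:3]`

Six atoms make up the ring in which everything happens: C9, C1, O6, C5, C8 and C3. Before trusting any story about them, it is worth checking what the drawn structures actually say. The reactant is `FC(F)(F)O[C:8]([CH2:5][O:6][CH:1]=[CH2:9])=[CH2:3]`, the product `FC(F)(F)O[C:8](=[CH2:5])[CH2:3][CH2:9][CH:1]=[O:6]`. In the reactant, C9 and C1 are a vinyl group on O6, O6 is tied to the methylene C5, C5 hangs on C8, and C8 carries both the trifluoromethoxy group and the terminal methylene C3. The two ends of this chain, C9 and C3, are unconnected.

What has to change? C9-C3 forms. O6-C5 breaks. C1-O6 rises to a double bond and gives the aldehyde, while C5-C8 rises to a double bond as well. C9-C1 drops to a single bond, and C8-C3 drops to a single bond. The trifluoromethoxy group stays on C8 throughout. In the calculation the six reacting atoms close to a ring with a boat shape at the transition state.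

The drawings leave several things open. Is there a resting place on the way? Where along the path does the transition state stand? How do the forming and the breaking bond compare there? How high is the climb?

Two conventions are needed to read any answer. On bonds: by bond order is meant the Wiberg bond order in the IAO basis, by charge the IAO charge. On energies: unless something else is named, an energy here is an electronic energy at B3LYP-D3(BJ)/def2-SVP in the gas phase, and a barrier is counted from the minimum at the reactant end of the path.

As for a resting place, the path runs in one stage.

Now walk along it. On the reactant side of the top, the things to watch are the gap between C9 and C3 and the link from O6 to C5: at 26% of the stretch of the path in which the bonds change the electronic energy at B3LYP-D3(BJ)/def2-SVP in the gas phase is 27.7 kcal/mol above the minimum at the reactant end of the path, with C9-C3 at 2.49 Å (bond order 0.15), O6-C5 at 1.74 Å (0.66).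

Where, then, is the top? The calculation finds that the transition state comes at 41% of the stretch of the path in which the bonds change, and judged by how far the bond changes have come, the transition state is central. How do the two bonds stand against each other at that place? There, O6-C5 is further along than C9-C3 at the transition state. A second way of asking is where each bond passes the midpoint of its own change. For the breaking bond, O6-C5 reaches half of its change at 38% of the stretch of the path in which the bonds change; for the forming one, C9-C3 reaches half of its change at 54% of that stretch.

Beyond the top, the same two distances and their bond orders are again what to inspect, on the product side: at 74% of the stretch of the path in which the bonds change the electronic energy at B3LYP-D3(BJ)/def2-SVP in the gas phase is 16.8 kcal/mol above the minimum at the reactant end of the path, with C9-C3 at 1.96 Å (bond order 0.75), O6-C5 at 2.23 Å (0.11).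

What remains is the height itself, and a sceptic asks whether one method's word is enough. The path's own level yields a barrier in electronic energy above the minimum at the reactant end of the path at B3LYP-D3(BJ)/def2-SVP in the gas phase that comes to 31.0 kcal/mol. Energies recomputed on the same geometries yield a barrier in electronic energy above the minimum at the reactant end of the path at ωB97M-V/def2-TZVP//B3LYP-D3(BJ)/def2-SVP in the gas phase that comes to 36.2 kcal/mol.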